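Begin with the ring, and take nothing about it on trust. In `C[C:2]1=[C:3](C(F)F)[CH2:6][O:7][S@@:8](=O)[CH2:9]1` six atoms close the loop: C2, C3, C6, O7, S8 and C9. C2 and C3 share the ring's double bond; C2 carries a methyl group and C3 a difluoromethyl group. S8 is joined inside the ring to O7 and to C9, and it also carries an oxygen outside the ring. C6 and C9 are the two methylene carbons, C6 bonded to O7 and C9 bonded to S8.

The step as drawn is `C[C:2]1=[C:3](C(F)F)[CH2:6][O:7][S@@:8](=O)[CH2:9]1>>C[C:2]([C:3](C(F)F)=[CH2:6])=[CH2:9].O=[S:8]=[O:7]`. As drawn, from left to right, this step is a retro-hetero-Diels-Alder loss of sulfur dioxide from a sultine to a diene.

Count the bonds on that drawing. Two bonds break: C9-S8 and C6-O7. C9-C2 rises to a double bond, C3-C6 rises to a double bond, C2-C3 drops to a single bond, and O7-S8 rises to a double bond. The drawing ends with two molecules: a diene holding C9, C2, C3 and C6 in a row, and sulfur dioxide holding S8 and O7.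

That much is bookkeeping from the structures. Heights and timing need the calculation, and its terms come next. Here the level is B3LYP-D3(BJ)/def2-SVP in the gas phase, energies are told in electronic energy and a barrier is measured from the minimum at the reactant end of the path, save where something else is named. This step's numbers are for its exo transition state, which lies above the endo one. Bond orders are Wiberg bond orders in the IAO basis.

Now the two bonds that must go. What do C9-S8 and C6-O7 measure partway up the climb? 27% of the way along the stretch of the path in which the bonds change, the electronic energy at B3LYP-D3(BJ)/def2-SVP in the gas phase lies 14.8 kcal/mol above the minimum at the reactant end of the path; C9-S8 measures 2.21 Å (bond order 0.55), C6-O7 measures 1.74 Å (0.66).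

A sceptic asks for the summit next. How high does the energy stand there? The calculation gives an 18.1 kcal/mol barrier in electronic energy above the minimum at the reactant end of the path at B3LYP-D3(BJ)/def2-SVP in the gas phase. Beside it stands a 23.4 kcal/mol barrier in electronic energy above the minimum at the reactant end of the path at ωB97M-V/def2-TZVP//B3LYP-D3(BJ)/def2-SVP in the gas phase.

Where does that summit lie, measured along the stretch in which C9-S8 and C6-O7 change? The transition state comes at 41% of the stretch of the path in which the bonds change. What do the bond orders of C9-S8 and C6-O7 say of its position? The two breaking bonds have made 54% of their change in bond order at the transition state, on average: by that measure (under 40% early, over 60% late) it is central; where it lies on the way, in per cent of the stretch, is another measure.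

Then the timing. Does one breaking bond go ahead while the other waits, or do the two change together? Along the path C6-O7 and C9-S8 change together. A claim like that deserves a check. At what point is each of them half changed? C6-O7 is half changed at 38% of the stretch of the path in which the bonds change, and C9-S8 is half changed at 39% of that stretch.

S8 and O7 stay joined on both sides of the drawing, so the last question goes to the bonds that tie them to the carbons. What remains of C9-S8 and C6-O7 at the close of the stretch? 100% of the way along the stretch of the path in which the bonds change, the electronic energy at B3LYP-D3(BJ)/def2-SVP in the gas phase lies 8.1 kcal/mol above the minimum at the reactant end of the path; C9-S8 measures 2.78 Å (bond order 0.09), C6-O7 measures 2.66 Å (0.04).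

The path goes on beyond the point at 100% of that stretch: the energy there is still 3.5 kcal/mol above the minimum at the product end of the path. The step carries a reaction energy that comes to 4.6 kcal/mol in electronic energy between the minima at the two ends of the path at B3LYP-D3(BJ)/def2-SVP in the gas phase.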